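What has to be made and broken in `CC[N+:9](=[CH2:7])[O-:6].COC(=O)[C:2](C(F)(F)F)=[O:3]>>CC[N:9]1[CH2:7][O:3][C@@:2](C(=O)OC)(C(F)(F)F)[O:6]1`?

As drawn, from left to right, this step is a 1,3-dipolar cycloaddition of a nitrone to a carbonyl group.

Two new bonds have to be made, C7-O3 and O6-C2. Nothing has to be cut outright, yet two double bonds are given up: C7-N9 drops to a single bond, and O3-C2 drops to a single bond.

Now look at the molecules that carry these bonds. On the left stands the nitrone `[CH2:7]=[N+:9]([O-:6])CC`. Its nitrogen, N9, bears the ethyl group and a formal positive charge. Its oxygen, O6, bears a formal negative charge and has one bond, the one to N9. C7 is a methylene end with two hydrogens.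

Beside it stands `COC(=O)[C:2](=[O:3])C(F)(F)F`, the methyl ester of trifluoropyruvic acid. Its reacting carbonyl group is the ketone one, O3-C2, and the groups that sit on C2 are a trifluoromethyl group and a methoxycarbonyl group.

On the right stands a single molecule, `CC[N:9]1[CH2:7][O:3][C@@:2](C(=O)OC)(C(F)(F)F)[O:6]1`. It holds a five-membered ring of two carbons, two oxygens and one nitrogen, running N9, C7, O3, C2, O6 and back to N9. The formal charges of the nitrone are gone, with N9 and O6 both neutral as drawn. O3, a carbonyl oxygen on the left, is now a ring oxygen with two single bonds. C2 now carries four different substituents, and the drawing gives this centre one definite configuration.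

Both reaction energies are taken between the separate, relaxed molecules of the two sides, the reactant side's energy being taken off the product side's; energies, geometries and harmonic frequencies alike come from B3LYP-D3(BJ)/def2-SVP, gas phase; throughout this class two molecules become one; each species counts as an ideal gas at 1 atm, 298.15 K.

This step's reaction energy is -26.1 kcal/mol in electronic energy and -8.2 kcal/mol in free energy: a correction of +17.9 kcal/mol.

The entropy term alone comes to +15.3 kcal/mol: the product is one molecule where two moved and turned freely, and that motion is now vibration; the remaining +2.6 kcal/mol of the correction comes from zero-point energy and thermal enthalpy.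

For the 22,021 computed steps of whatever class in which two molecules become one, the largest with 28 non-hydrogen atoms, the median of the corrections is +18.1 kcal/mol and four in five fall between +16.1 kcal/mol and +19.7 kcal/mol; where no class is known, add 18.1 kcal/mol to the electronic reaction energy and keep a margin of 2.0 kcal/mol. The margin is too narrow for some kinds of joining, though, whose correction is only about 15 kcal/mol.

In this class by itself 36 steps are counted: a median correction of +18.1 kcal/mol, with four in five from +17.3 kcal/mol to +18.7 kcal/mol; the step told here stands inside that range.

On a further step of the class the estimate of the reaction energy in free energy is its electronic reaction energy plus 18.1 kcal/mol, give or take 0.8 kcal/mol (how far that range reaches from its median); it is the correction's spread that the margin measures: how accurate the reaction energy is at this level is another matter.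

On this step, by the count of molecules alone, -26.1 kcal/mol plus 18.1 kcal/mol gives -8.0 kcal/mol, 0.2 kcal/mol from the computed -8.2 kcal/mol: inside the count's margin of 2.0 kcal/mol.

By the class's median, -26.1 kcal/mol plus 18.1 kcal/mol, the estimate for this step is -8.0 kcal/mol: a gap of 0.2 kcal/mol to the computed -8.2 kcal/mol, inside the class's margin of 0.8 kcal/mol; of the two rules neither lands nearer.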